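Notes to self on one rearrangement of an aminocyclopropane, `[H]/[N:3]=[CH:8]/C1[C:5](C)([NH2:1])[CH2:7]1>>[H]/[N:1]=[C:5](\C)C1[CH2:7][CH:8]1[NH2:3]`. What sits where, read off the reactant `[H]/[N:3]=[CH:8]/C1[C:5](C)([NH2:1])[CH2:7]1`: a three-membered carbon ring made of C5, C7 and one unlabelled carbon. C5 bears a methyl group and the amino nitrogen N1, which holds H1. C7 is a plain methylene. The unlabelled ring carbon bears the imine carbon C8, which is doubly bonded to N3. In the product `[H]/[N:1]=[C:5](\C)C1[CH2:7][CH:8]1[NH2:3]` there is again a three-membered ring, now made of C7, C8 and that same unlabelled carbon. C5 sits outside the ring, keeps its methyl group and is doubly bonded to N1, and N3 is an amino nitrogen on C8 that holds the former H1.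

The bookkeeping comes to six bonds. C7-C5 breaks and N1-H1 breaks. C8-C7 forms and N3-H1 forms. C8-N3 drops to a single bond, and C5-N1 rises to a double bond. The six reacting atoms N1, H1, N3, C8, C7 and C5 make up a ring of six at the transition state. The unlabelled carbon is bonded to both C5 and C8 on both sides, so one three-membered ring is traded for another.

What would one expect without a computer? The forecaster reasoned that a small ring is kept on both sides, so the two sides should lie close in energy and give the step scarcely any push. It reasoned that the barrier would be the cost of breaking a carbon-carbon sigma bond inside a rigid ring while the hydrogen sits between two nitrogens that the ring geometry should keep apart. The forecaster thought that the methyl group on C5 would help the developing carbon-nitrogen double bond. It reasoned that the lone pair on N1 would push electron density into C5 and assist the departure of C7, so the carbon-carbon bond should be further along than the N-H bond. The hydrogen was expected to lie between the two nitrogens, closer to N1.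

Now the picture at the saddle point, distances to begin with. The calculation gives C7-C5 at 2.34 Å and N1-H1 at 1.26 Å and C8-C7 at 2.25 Å and N3-H1 at 1.32 Å at the transition state. On the breaking ring bond: the forecast of 2.05 Å for C7-C5 was 0.29 Å too short. On the breaking N-H bond: the forecast of 1.30 Å for N1-H1 was 0.04 Å too long, which counts as a hit.

How far has each bond come? For what follows, bond orders are Wiberg bond orders in the IAO basis and charges are IAO charges, at B3LYP-D3(BJ)/def2-SVP on the data set's geometries. On the two carbon-carbon bonds: C7-C5 stands at 77% of its change in bond order at the transition state, and C8-C7 stands at 33% of its change in bond order. On the two bonds to H1: N1-H1 stands at 49% of its change in bond order, and N3-H1 stands at 47% of its change in bond order. On the two breaking bonds: the blind forecast that C7-C5 would be further along than N1-H1 at the transition state holds: at the transition state, C7-C5 is further along than N1-H1. Across the carbon pair, at the transition state, C7-C5 is further along than C8-C7. The two carbon-nitrogen bonds come out as C8-N3 with a bond order of 1.60 at the transition state and C5-N1 with a bond order of 1.62. Where does the charge sit on the migrating methylene and its two partners? The calculation puts -0.54 e on C7, 0.22 e on C5 and 0.04 e on C8. For the whole set, the four forming and breaking bonds have made 52% of their change in bond order on average, and this is a central transition state.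

Only now the energies. The convention: energies are given in electronic energy at B3LYP-D3/TZVP in the gas phase, unless something else is named, and a barrier is counted from the reactant as the data set optimised it on its own. The RGD1 data set reports no path followed from this saddle point at a DFT level; it assigned the saddle point to this reaction with a trained classifier; the energies, at B3LYP-D3/TZVP, are the set's own, and the bond orders and charges are ours, at B3LYP-D3(BJ)/def2-SVP on the set's geometries. The data set lists this step in the opposite direction: the side told here as the reactant is the one that it lists as the product, and the barrier told here is counted from the data set's own energies of the saddle point and of that side. How high is the climb? The calculation gives a barrier in electronic energy at B3LYP-D3/TZVP in the gas phase (above the reactant as the data set optimised it on its own) that comes to 44.4 kcal/mol. On that number: the blind forecast of 36.0 kcal/mol for the barrier in electronic energy at B3LYP-D3/TZVP in the gas phase (above the reactant as the data set optimised it on its own) was 8.4 kcal/mol too low. How do the two sides compare? The calculation gives a reaction energy of -1.2 kcal/mol in electronic energy at B3LYP-D3/TZVP in the gas phase (between the molecules of the two sides, each as the data set optimised it on its own). For the way back the calculation gives a 45.6 kcal/mol reverse barrier in electronic energy at B3LYP-D3/TZVP in the gas phase (above the product as the data set optimised it on its own).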